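What barrier, what lengths of the forming bonds and what position of the transition state belong to the step `Cl[C:5]#[N+:2][O-:3].COC(=O)[C:1]1=[CH:8]CCCC1=O>>COC(=O)[C@@:1]12C(=O)CCC[C@@H:8]1[O:3][N:2]=[C:5]2Cl`?

The forecaster saw the drawn structures, the bonds that change, the level and the medium; the numbers of the calculation stayed hidden from it. The step drawn here, read from left to right, is a 1,3-dipolar cycloaddition of a nitrile oxide to an alkene. Partner A is `[O-:3][N+:2]#[C:5]Cl`, which bears N2, O3 and C5, and partner B is `COC(=O)[C:1]1=[CH:8]CCCC1=O`, which bears C1 and C8.

Partner A is a short chain: chlorine on C5, C5 triply bonded to N2, and N2 joined to O3, with a formal positive charge on N2 and a formal negative charge on O3. Partner B is a six-membered ring. In it C1 carries the ester group and is double-bonded to C8, and the ketone carbon is the other ring neighbour of C1. C8 bears one hydrogen and is joined to a chain of three methylene groups that ends at the ketone carbon. Two bonds form, C5-C1 and O3-C8, and C1-C8 drops to a single bond while C5-N2 drops to a double bond. The product carries a new five-membered ring of C1, C5, N2, O3 and C8, which shares C1-C8 with the six-membered ring. The chlorine stays on C5 and the ester group stays on C1, which now has four carbon neighbours.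

From these structures the forecaster reasoned that the ketone and the ester would make the double bond strongly electron-poor. It reasoned that the oxygen end of partner A would be directed at C8. The forecaster expected C5 to have to bond at C1, and it expected the new quaternary carbon there to slow the C5-C1 bond. Both forming distances should be long at the transition state, with O3-C8 the longer of the two. The forecaster reasoned that a small and reactive dipole and a doubly activated alkene would help the electronic part of the barrier. It expected the loss of translational and rotational freedom in a bimolecular step to add an entropic penalty, and it expected the s-cis ester arrangement to raise the barrier further. The forecaster expected an early transition state from the long forming bonds and the strongly downhill product.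

Now the saddle point itself. The optimised structure has a single imaginary frequency of 364i cm-1. The reacting atoms form a ring of five atoms there, and the ester carbonyl on C1 is s-cis: its oxygen lies on the same side of its bond to C1 as the double bond C1-C8. Which atoms share the motion across this point? C5-C1 makes up 58% of the stretching of the two forming bonds in the imaginary mode, and O3-C8 makes up 42% of the stretching of the two forming bonds in the imaginary mode.

How long are the two new contacts? The carbon-carbon contact shows C5-C1 measuring 2.32 Å at the transition state, against C5-C1 measuring 1.52 Å at the product end of the path. The blind forecast of 2.20 Å for C5-C1 at the transition state was 0.12 Å too short, which counts as a hit. The carbon-oxygen contact shows O3-C8 measuring 2.22 Å, against O3-C8 measuring 1.46 Å at the product end of the path. The blind forecast of 2.35 Å for O3-C8 at the transition state was 0.13 Å too long, which counts as a hit. The guess that O3-C8 would be the longer forming bond does not hold, though: it is the shorter.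

How far have the bonds come in terms of order? The bond orders are of Wiberg's kind, in the IAO basis and the charges are IAO charges, at B3LYP-D3(BJ)/def2-SVP. The two new bonds appear at the saddle point as C5-C1 with a bond order of 0.21 at the transition state and O3-C8 with a bond order of 0.25. Among the bonds already present stand C5-N2 with a bond order of 2.07, C1-C8 with a bond order of 1.49 and O3-N2 with a bond order of 1.38. C5-C1 has covered 22% of the way to its product bond order, and O3-C8 has covered 27% of the way to its product bond order. On average the two forming bonds stand at 25% of their change in bond order. As for where the saddle point stands on the path, the blind forecast that the transition state would be early holds: the transition state is early.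

What of the timing of the two new bonds? Along the path the bonds change in one stage, and along the path O3-C8 and C5-C1 change together. O3-C8 and C5-C1 are about equally far along at the transition state, with a synchronicity of 0.91 at the transition state.

The reacting ends of partner A carry these charges. O3 has -0.38 e on O3 at the reactant end of the path and then -0.31 e on O3 at the transition state. C5 has -0.08 e on C5 at the reactant end of the path and then -0.04 e on C5 at the transition state.

That leaves the energies. Unless the sentence names something else, read every energy as free energy (low modes after Grimme, 1 atm) at PBE0-D3(BJ)/def2-TZVP on geometries from B3LYP-D3(BJ)/def2-SVP in the gas phase and every barrier as measured from the separated molecules. The step as a whole comes to a -33.7 kcal/mol reaction energy between the separate, relaxed molecules of the two sides, in free energy (low modes after Grimme, 1 atm) at PBE0-D3(BJ)/def2-TZVP//B3LYP-D3(BJ)/def2-SVP in the gas phase. For the climb to the saddle point the calculation then gives a barrier that comes to 18.7 kcal/mol above the separated molecules, in free energy (low modes after Grimme, 1 atm) at PBE0-D3(BJ)/def2-TZVP//B3LYP-D3(BJ)/def2-SVP in the gas phase. The blind forecast of 21.0 kcal/mol for the barrier in free energy (low modes after Grimme, 1 atm) above the separated molecules at PBE0-D3(BJ)/def2-TZVP//B3LYP-D3(BJ)/def2-SVP in the gas phase was 2.3 kcal/mol too high.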